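Look at what sits on the reacting atoms in this reaction: `C[C@@:6]1(c2ccccn2)[CH:2]=[CH:3][CH2:8][S:7]1(=O)=O>>C/[C:6](c1ccccn1)=[CH:2]\[CH:3]=[CH2:8].O=[S:7]=O`. As drawn, from left to right, this step is a cheletropic loss of sulfur dioxide from a 3-sulfolene to a diene. What is the reactant, then? It is a five-membered ring of four carbons and one sulfur, and that sulfur, S7, carries two doubly bonded oxygens. Which atoms flank S7? One neighbour is C6, a quaternary carbon: besides S7 and the ring atom C2 it bears a methyl group and a pyridine ring, attached through the pyridine carbon that neighbours the pyridine nitrogen. C6 is a stereocentre, and the drawing gives its configuration. The other neighbour is C8, a plain methylene carbon with two hydrogens, bonded to S7 and C3. Between C6 and C8 lie C2 and C3, each with one hydrogen, joined by the one carbon-carbon double bond of the ring. What has to change? Two bonds break, C6-S7 and C8-S7, and these are the two bonds that hold the sulfur in the ring. The sulfur leaves with both its oxygens as a separate molecule, sulfur dioxide, `O=S=O`. The carbon chain that remains opens into the diene `[CH2:8]=[CH:3]/[CH:2]=[C:6](\C)c1ccccn1`: C6-C2 rises to a double bond, C3-C8 rises to a double bond, and C2-C3 drops to a single bond. C6 now bears the methyl group, the pyridine ring and its double bond to C2, and C8 is a terminal methylene end. None of the bonds within the pyridine ring or the methyl group changes. Counted from the reactant at its lowest located minimum: electronic energies, gas phase, geometries from B3LYP-D3(BJ)/def2-SVP throughout. 17.8 kcal/mol at B3LYP-D3(BJ)/def2-SVP, 21.7 kcal/mol at B3LYP-D3(BJ)/def2-TZVP: this step's barrier moves by +3.9 kcal/mol between the two. The 477 steps of its class computed alike show +5.2 kcal/mol in the median for that change, eight of ten between +3.7 kcal/mol and +6.3 kcal/mol: this step lies inside that span. Add the class's median to a barrier at B3LYP-D3(BJ)/def2-SVP: in eight of ten or more of these steps the sum lay within 1.5 kcal/mol of the barrier at B3LYP-D3(BJ)/def2-TZVP; on a next step of the class allow for as much. Held against this step: the sum, 23.0 kcal/mol, lies 1.3 kcal/mol from the barrier at B3LYP-D3(BJ)/def2-TZVP, 21.7 kcal/mol: inside the allowance. This step's barrier is better taken from ωB97M-V/def2-TZVP, which on the same geometries gives 32.3 kcal/mol.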